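The forecaster thought of a ring the moment it saw this drawing: `C[C:9](=[CH2:4])[O:5][CH2:6]/[CH:1]=[CH:7]/Oc1ccccc1>>C[C:9]([CH2:4][C@H:7](Oc1ccccc1)[CH:1]=[CH2:6])=[O:5]`. As drawn, from left to right, this step is a Claisen-type [3,3]-sigmatropic rearrangement of an allyl vinyl or allyl aryl ether, sulfide or amine.

Read the drawing from the left. C9 carries a methyl group and a double bond to the methylene carbon C4, and it is tied through O5 to the methylene carbon C6. C6 is joined to C1, C1 is joined by a double bond to C7, and C7 bears the phenoxy group. On the right side C9 is a ketone carbon, C7 bears the phenoxy group as a stereocentre, and C1 and C6 make a vinyl group at the end of the chain. C4-C7 forms and O5-C6 breaks. C9-O5 rises to a double bond and C6-C1 rises to a double bond. C4-C9 drops to a single bond and C1-C7 drops to a single bond. The reacting atoms C4, C9, O5, C6, C1 and C7 form a ring of six at the transition state. That ring is a boat: its atoms lie roughly as in the boat form of cyclohexane, not as in its chair form.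

The forecaster reasoned that a boat would sit above a chair in energy because of eclipsing and an unfavourable contact between the two three-atom halves. The forecaster argued that the methyl group on C9 would help the carbon that becomes the carbonyl carbon and ease the barrier against the bare parent. The forecaster pictured partial positive charge on the allyl part as O5 departed. An oxygen at C7 should stabilise that charge and should encourage a looser and more dissociative transition state. The forecaster concluded that the boat barrier would stand clearly above a typical chair value. The forecaster reasoned that O5-C6 would be stretched a good way at the transition state and that C4-C7 would still be long. The forecaster judged that bond breaking would run ahead of bond making and that the two would balance out to a central transition state.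

Now the calculated path. To begin with the route, the path runs in one stage. Take the link between the oxygen and the allyl part: the calculation has O5-C6 measuring 1.43 Å at the reactant end of the path. Then comes O5-C6 measuring 2.02 Å at the transition state. The forecast of 2.00 Å for O5-C6 came out 0.02 Å too short, which counts as a hit.

The new carbon-carbon link has its yardstick in the finished molecule, with C4-C7 measuring 1.54 Å at the product end of the path. Going back along the path, the optimised structure has C4-C7 measuring 2.47 Å at the transition state. The forecast of 2.35 Å for C4-C7 came out 0.12 Å too short, which counts as a hit.

For a second yardstick, the charges are IAO charges and the bond orders are of Wiberg's kind, in the IAO basis, at B3LYP-D3(BJ)/def2-SVP. The pair we have been following shows C4-C7 with a bond order of 0.27 at the transition state and O5-C6 with a bond order of 0.35. Around the rest of the ring the calculation puts C9-O5 with a bond order of 1.40 next to C6-C1 with a bond order of 1.47. The remaining two ring bonds show C4-C9 with a bond order of 1.48 and C1-C7 with a bond order of 1.42.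

How far has each bond got? O5-C6 stands at 63% of its change in bond order, and C4-C7 stands at 27% of its change in bond order. On average the two forming and breaking bonds stand at 45% of their change in bond order. What does that make the transition state? The blind forecast that the transition state would be central holds: this is a central transition state.

That leaves the energy, the number a chemist planning this step looks at. Here the level is ωB97X-D/def2-SVP//B3LYP-D3(BJ)/def2-SVP in the gas phase, energies are told in electronic energy and a barrier is measured from the minimum at the reactant end of the path, save where something else is named. Over the whole step the calculation records a reaction energy of -18.4 kcal/mol in electronic energy between the minima at the two ends of the path at ωB97X-D/def2-SVP//B3LYP-D3(BJ)/def2-SVP in the gas phase. For the climb itself, the result is a barrier of 34.8 kcal/mol in electronic energy above the minimum at the reactant end of the path at ωB97X-D/def2-SVP//B3LYP-D3(BJ)/def2-SVP in the gas phase. The blind forecast of 30.0 kcal/mol for the barrier in electronic energy above the minimum at the reactant end of the path at ωB97X-D/def2-SVP//B3LYP-D3(BJ)/def2-SVP in the gas phase came out 4.8 kcal/mol too low.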